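`C[CH:6]=[C:4]=O.CC(C)[CH:3]=[C:9]=O`

A methyl group and a hydrogen sit on C6, an isopropyl group and a hydrogen sit on C3, and C4 and C9 each carry one oxygen, in the reaction `C[CH:6]=[C:4]=O.CC(C)[CH:3]=[C:9]=O>>CC(C)[C@@H:3]1[C:4](=O)[C@@H:6](C)[C:9]1=O`. As drawn, from left to right, this step is a [2+2] cycloaddition of two ketenes to a cyclobutane-1,3-dione. One partner, `C[CH:6]=[C:4]=O`, has a chain of three heavy atoms joined by two double bonds: C6 is double-bonded to C4, and C4 is double-bonded to its oxygen, so C4 bears no hydrogen and no alkyl group. The other partner, `CC(C)[CH:3]=[C:9]=O`, is built alike: C3 is double-bonded to C9, C9 is double-bonded to its oxygen, and C9 likewise bears no hydrogen and no alkyl group. Each molecule therefore has one alkyl-substituted end, C6 or C3, and one carbon attached to oxygen, C4 or C9. The labels pair these atoms crosswise, with the substituted end of each molecule bonding to the oxygen-bearing carbon of its partner. C6-C9 forms between the methyl-bearing carbon and the oxygen-bearing carbon of the isopropyl partner. C4-C3 forms between the isopropyl-bearing carbon and the oxygen-bearing carbon of the methyl partner. C6-C4 drops to a single bond, and C3-C9 drops to a single bond. The carbon-oxygen double bonds at C4 and C9 appear in both reactants and product, and the methyl and isopropyl groups stay on their original carbons. New in the product is a four-membered ring of carbon atoms, in the sequence C3, C4, C6, C9, with the two ketone carbons C4 and C9 opposite each other. C3 now bears its hydrogen, the isopropyl group and two ring bonds; C6 bears its hydrogen, the methyl group and two ring bonds, and both are drawn as stereocentres. In this class two molecules meet at the saddle point; level, geometries and harmonic frequencies: B3LYP-D3(BJ)/def2-SVP; ideal gases, 298.15 K, 1 atm each; barriers count from the separated molecules. The Gibbs free energy of activation is the electronic barrier plus the changes in zero-point energy and thermal enthalpy, plus the entropy term, which is minus the temperature times the change in entropy. 14.6 kcal/mol in electronic energy, 28.3 kcal/mol in free energy: a correction of +13.7 kcal/mol. Two molecules become one unit at the saddle point, so free motion turns into vibration: the entropy term alone comes to +12.8 kcal/mol. In the 99 reactions counted for this class the median correction is +13.8 kcal/mol, four in five from +12.9 kcal/mol to +14.7 kcal/mol; here it lies inside that range. What to try on a further reaction of the class: add 13.8 kcal/mol, allow a margin of 0.9 kcal/mol; at least four cases in five stayed inside that. 14.6 kcal/mol plus 13.8 kcal/mol makes 28.4 kcal/mol; computed: 28.3 kcal/mol; the gap, 0.1 kcal/mol, lies inside the margin.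

How often such an estimate holds was counted on some computed cases of the class; for further cases it may hold less often.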